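`C[BH-:3](C)[O+:8]=[CH:4]Cc1ccc(Cl)cc1`

Which bonds are new and which are gone in this step, and what stands on each side of it? B3 carries two methyl groups and the hydrogen H3, and its fourth bond goes to O8; C4, the double-bond partner of O8, carries one hydrogen and a methylene group, and that methylene group is bonded to a benzene ring with a chlorine para to it. The step as drawn is `C[BH-:3](C)[O+:8]=[CH:4]Cc1ccc(Cl)cc1>>C[B:3](C)[O:8][CH2:4]Cc1ccc(Cl)cc1`. As drawn, from left to right, this step is a hydride shift from boron to carbon in the Lewis adduct of a borane and a carbonyl compound. The reactant is a single molecule with two formal charges, a minus on B3 and a plus on O8. The product is a neutral molecule with no formal charge on any atom. In the product B3 has three neighbours: the two methyl groups and O8. O8 has two single bonds, one to B3 and one to C4. C4 is now a methylene carbon, bearing the former H3 beside the hydrogen it had in the reactant. The chain from O8 to the benzene ring runs through two methylene groups. New on the product side is H3-C4, and gone is B3-H3. C4-O8 drops to a single bond. The comparison is of electronic energies in the gas phase; reaction energies are differences between the reactant and the product, each at its lowest located minimum; both levels are run on one set of geometries, from B3LYP-D3(BJ)/def2-SVP. From B3LYP-D3(BJ)/def2-SVP to B3LYP-D3(BJ)/def2-TZVP this step's reaction energy goes from -48.4 kcal/mol to -47.2 kcal/mol: the reaction energy shifts by +1.2 kcal/mol. Over 253 counted steps of this class, the same change of level shifts the reaction energy by +1.1 kcal/mol in the median, by +0.3 kcal/mol to +1.5 kcal/mol in eight of ten; this step is among those counted and lies inside that span. Given a further step of the class, add 1.1 kcal/mol to its reaction energy at B3LYP-D3(BJ)/def2-SVP to estimate the one at B3LYP-D3(BJ)/def2-TZVP, usually to within 0.8 kcal/mol (how far the span above reaches from its median); it is the shift's spread that the margin measures: how near either level comes to the true value is another matter. Applied to this step, the rule turns -48.4 kcal/mol into -47.3 kcal/mol (plus 1.1 kcal/mol), where B3LYP-D3(BJ)/def2-TZVP gives -47.2 kcal/mol; the difference, 0.1 kcal/mol, is inside the margin.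

How often such an estimate holds was counted on some computed cases of the class; for further cases it may hold less often.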